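`COC(=O)[c:8]1c(=O)o[cH:9][cH:7][cH:2]1.FC(F)(F)C(F)(F)[CH:3]=[CH2:5]`

Bonds to make: C8-C5 and C9-C3, in this reaction: `COC(=O)[c:8]1c(=O)o[cH:9][cH:7][cH:2]1.FC(F)(F)C(F)(F)[CH:3]=[CH2:5]>>COC(=O)[C@@:8]12C(=O)O[C@@H:9]([CH:7]=[CH:2]1)[C@H:3](C(F)(F)C(F)(F)F)[CH2:5]2`.

As drawn, from left to right, this step is a Diels-Alder reaction of a 2-pyrone with an alkene.

Left-hand molecule: the pyrone is a six-membered ring of C8, the lactone carbonyl carbon, the ring oxygen, C9, C7 and C2. Written with localised bonds, it has double bonds at C8-C2 and C7-C9 and a single bond at C2-C7. C8 carries a methyl ester group and is bonded to the lactone carbonyl carbon. C9 carries one hydrogen and is bonded to the ring oxygen.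

Right-hand molecule: the alkene has a carbon-carbon double bond between C5 and C3. C5 is its methylene end, and C3 carries one hydrogen and a pentafluoroethyl group.

Product side: the new C8-C5 bond joins the methylene end to the ester-bearing ring carbon. The new C9-C3 bond joins the carbon with the pentafluoroethyl group to the ring carbon on oxygen. No bond is lost outright. C5-C3 drops to a single bond, and C8-C2 and C7-C9 each drop to a single bond as well, while C2-C7 rises to a double bond.

The product is bicyclic, with C8 and C9 as bridgeheads linked by three two-atom bridges: C2 and C7, the lactone carbonyl carbon and the ring oxygen, and C5 and C3. C8 ends up with four carbon neighbours and no hydrogen. The product as drawn has a defined configuration at C8, C9 and C3.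

All energies are electronic energies in the gas phase; both levels are run on one set of geometries, from B3LYP-D3(BJ)/def2-SVP; a reaction energy is the difference between the separate, relaxed molecules of the two sides. This step's reaction energy is -27.3 kcal/mol at M06-2X/def2-TZVP and -31.5 kcal/mol at ωB97M-V/def2-TZVP: a shift of -4.2 kcal/mol. For this class (317 counted steps), the shift has its median at -4.1 kcal/mol; -4.7 kcal/mol to -3.5 kcal/mol holds eight of ten; this step is among those counted and lies inside that span. On a further step of the class, the estimate of the reaction energy at ωB97M-V/def2-TZVP is the value at M06-2X/def2-TZVP less 4.1 kcal/mol, with a margin of 0.6 kcal/mol (how far the span above reaches from its median); what the margin covers is the shift's spread among the counted steps, not the error of either level. Worked on this step, -27.3 kcal/mol less 4.1 kcal/mol makes -31.4 kcal/mol, against -31.5 kcal/mol at ωB97M-V/def2-TZVP, 0.1 kcal/mol away, inside the margin.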